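`c1ccc([C:7](=[O:5])[N-:4][N+:6]#[C:1]c2cccnc2)cc1`

Today we look at one position only: the group on C1. Five groups are tried there: 3-pyridyl, 4-cyanophenyl, 3-(trifluoromethyl)phenyl, 2-pyridyl and 4-bromophenyl. Everything else stays the same from member to member, including the phenyl ring on C7. Here is the reaction written out for the 3-pyridyl member: `c1ccc([C:7](=[O:5])[N-:4][N+:6]#[C:1]c2cccnc2)cc1>>c1ccc(-[c:7]2[o:5][c:1](-c3cccnc3)[n:6][n:4]2)cc1`.

What do all five have in common? Walk along the reactant, `[O:5]=[C:7]([N-:4][N+:6]#[C:1]c1cccnc1)c1ccccc1`, and read the atoms off. O5 is double-bonded to C7. C7 is bonded to N4, which carries the negative formal charge. N4 is bonded to N6, which carries the positive formal charge. N6 is triple-bonded to C1. That gives you a chain of five atoms, with O5 at one end and C1 at the other, and with C7, N4 and N6 between them.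

What has to happen to reach the product? The two ends of that chain have to meet. The one new bond is C1-O5, and it closes the ring. No bond breaks as drawn. The product, `c1ccc(-[c:7]2[n:4][n:6][c:1](-c3cccnc3)[o:5]2)cc1`, holds a ring of five atoms: one oxygen, two nitrogens and two carbons. It carries no formal charge at all. Now compare the drawings. In the reactant, C1-N6 is a triple bond, C7-O5 a double bond and N4-C7 a single bond. In the product, all three are bonds of the new ring.

So what differs? Only the ring on C1. One carbon of that ring is bonded to C1, and none of its atoms belongs to the chain of five. You can sort the members in two ways.

Sort them by the kind of ring, and you get two sets. The 3-pyridyl member and the 2-pyridyl member, `[O:5]=[C:7]([N-:4][N+:6]#[C:1]c1ccccn1)c1ccccc1`, have a nitrogen in the ring on C1. The 4-cyanophenyl, 3-(trifluoromethyl)phenyl and 4-bromophenyl members have a phenyl ring with one substituent.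

Sort them by place, and you get three sets. In the 2-pyridyl member, the ring nitrogen is bonded directly to the ring carbon that bears C1. In the 3-pyridyl member, one ring carbon lies between those two atoms, and the trifluoromethyl group of the 3-(trifluoromethyl)phenyl member stands at that same place in its ring. The cyano group and the bromine stand opposite the ring carbon that bears C1.

That leaves you with three open questions. How high is the barrier to closing the ring, and does the group on C1 change it? What is the reaction energy of each member? And what does the transition state look like in each?

One convention before any energy: barriers are counted from the reactant at its lowest located minimum; unless something else is named they are given in electronic energy, in the gas phase, at ωB97M-V/def2-TZVP//B3LYP-D3(BJ)/def2-SVP.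

How high, then, is the climb? In rising order of the barrier in electronic energy above the reactant at its lowest located minimum at ωB97M-V/def2-TZVP//B3LYP-D3(BJ)/def2-SVP in the gas phase: the 4-cyanophenyl member, 4.8 kcal/mol, and the 3-(trifluoromethyl)phenyl member, 4.9 kcal/mol, and the 3-pyridyl member, 4.9 kcal/mol, and the 4-bromophenyl member, 4.9 kcal/mol, and the 2-pyridyl member, 5.3 kcal/mol, about the same. The calculation gives a range of 0.5 kcal/mol between the lowest and the highest value of the barrier in electronic energy above the reactant at its lowest located minimum at ωB97M-V/def2-TZVP//B3LYP-D3(BJ)/def2-SVP in the gas phase in the series.

Now turn from the barrier to the other side of the step. Each member has its own reactant and its own product, and both sides can be compared across the five. What reaction energies come out? In rising order of the reaction energy in electronic energy between the separate, relaxed molecules of the two sides at ωB97M-V/def2-TZVP//B3LYP-D3(BJ)/def2-SVP in the gas phase: the 4-cyanophenyl member, -42.3 kcal/mol, and the 3-(trifluoromethyl)phenyl member, -42.2 kcal/mol, and the 2-pyridyl member, -41.8 kcal/mol, and the 3-pyridyl member, -41.7 kcal/mol, and the 4-bromophenyl member, -41.6 kcal/mol, about the same.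

That brings you to the structures at the saddle point, and one more convention: the bond orders are of Wiberg's kind, in the IAO basis, at B3LYP-D3(BJ)/def2-SVP.

Keep your eye on C1-O5, the one bond that is new in the product. How far apart are its two atoms at the transition state, and how far has its bond order gone?

Start with the two rings whose group stands opposite the ring carbon that bears C1. The optimised structure has C1-O5 measuring 2.31 Å at the transition state of the 4-cyanophenyl member, and C1-O5 has made 16% of its change in bond order. Beside it stands C1-O5 measuring 2.31 Å at the transition state of the 4-bromophenyl member, and C1-O5 has made 16% of its change in bond order.

Now move to the two rings with one ring carbon between the attachment point and the nitrogen or the trifluoromethyl group. In the calculation you find C1-O5 measuring 2.31 Å at the transition state of the 3-pyridyl member, and C1-O5 has made 16% of its change in bond order. Its partner in that set has C1-O5 measuring 2.31 Å at the transition state of the 3-(trifluoromethyl)phenyl member, and C1-O5 has made 16% of its change in bond order.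

The ring with its nitrogen bonded directly to the attachment point remains, and its saddle point has C1-O5 measuring 2.28 Å at the transition state of the 2-pyridyl member, and C1-O5 has made 18% of its change in bond order.

And where on the path does the saddle point stand across the set? The transition state is early in all five members.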